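Which bonds have to be made and broken in `CO[C@H:2]1[C:5](=O)[CH:7]=[C:4]1C(C)=O>>CO/[CH:2]=[C:4](/C(C)=O)[CH:7]=[C:5]=O`? Read the labels with me. Nothing forms between atoms that were apart. C5-C2 breaks. C5-C7 rises to a double bond, C4-C2 rises to a double bond, and C7-C4 drops to a single bond.

Now look at the two sides. On the left you have a four-membered ring of C2, C5, C7 and C4: C2 carries a methoxy group, C5 carries the ring's carbonyl oxygen, and C4 carries an acetyl group. On the right the ring has opened: C2 keeps its methoxy group and is doubly bonded to C4, and C5 stands at the end of a chain, doubly bonded to C7 and to its oxygen.

The step drawn here, read from left to right, is an electrocyclic ring opening of a cyclobutenone to a vinylketene.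

How high is the barrier of this opening? And what do you mean by "the barrier", when one saddle point can be quoted as several numbers, all correct? From what point is it counted? Which level of theory stands behind it? Does the medium change it?

Settle the convention before you take any number. Barriers are counted from the reactant at its lowest located minimum; unless something else is named they are given in electronic energy, in the gas phase, at ωB97M-V/def2-TZVP//B3LYP-D3(BJ)/def2-SVP. For this opening, the calculation gives a barrier of 35.3 kcal/mol in electronic energy above the reactant at its lowest located minimum at ωB97M-V/def2-TZVP//B3LYP-D3(BJ)/def2-SVP in the gas phase.

From where else can you count? The path has a minimum at its reactant end, and that minimum is a starting point of its own. Count from there, and the same saddle point carries a barrier of 34.5 kcal/mol in electronic energy above the minimum at the reactant end of the path at ωB97M-V/def2-TZVP//B3LYP-D3(BJ)/def2-SVP in the gas phase.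

What if you keep the geometries and change the level of theory? The barrier in electronic energy above the reactant at its lowest located minimum in the gas phase, always with the saddle point and the minima on both sides as optimised at B3LYP-D3(BJ)/def2-SVP, comes to 31.2 kcal/mol at B3LYP-D3(BJ)/def2-SVP, 34.3 kcal/mol at M06-2X/6-311+G(d,p), 36.5 kcal/mol at ωB97X-D/def2-SVP and 35.3 kcal/mol at ωB97M-V/def2-TZVP. Now take two of those against the level that supplied the geometries. Set against B3LYP-D3(BJ)/def2-SVP, M06-2X/6-311+G(d,p)//B3LYP-D3(BJ)/def2-SVP raises the barrier, counted from the reactant at its lowest located minimum, by 3.1 kcal/mol, both in electronic energy in the gas phase. Likewise, set against B3LYP-D3(BJ)/def2-SVP, ωB97X-D/def2-SVP//B3LYP-D3(BJ)/def2-SVP raises the barrier, counted from the reactant at its lowest located minimum, by 5.2 kcal/mol, both in electronic energy in the gas phase.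

And the medium, which comes last? Put a continuum around the molecule and see. Going from the gas phase to a conductor-like polarizable continuum model of acetonitrile at B3LYP-D3(BJ)/def2-SVP, in electronic energy, moves the barrier, counted from the reactant at its lowest located minimum, by 0.3 kcal/mol, which counts as about the same. With a second model of that solvent, going from the gas phase to the SMD (solvation model based on density) continuum model of acetonitrile at B3LYP-D3(BJ)/def2-SVP, in electronic energy, moves the barrier, counted from the reactant at its lowest located minimum, by 0.8 kcal/mol, which counts as about the same. Change the solvent, and going from the gas phase to a conductor-like polarizable continuum model of toluene at B3LYP-D3(BJ)/def2-SVP, in electronic energy, moves the barrier, counted from the reactant at its lowest located minimum, by 0.2 kcal/mol, which counts as about the same. Once more with the second model, going from the gas phase to the SMD (solvation model based on density) continuum model of toluene at B3LYP-D3(BJ)/def2-SVP, in electronic energy, moves the barrier, counted from the reactant at its lowest located minimum, by 0.7 kcal/mol, which counts as about the same.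

Where does the step lead?

The opening shows a reaction energy of -15.2 kcal/mol in electronic energy between the minima at the two ends of the path at B3LYP-D3(BJ)/def2-SVP in the gas phase.

The step ends with a reaction energy of -10.4 kcal/mol in electronic energy between the minima at the two ends of the path at ωB97M-V/def2-TZVP//B3LYP-D3(BJ)/def2-SVP in the gas phase.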